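Question: for the fragmentation `[H]/[N:4]=[CH:7]/[O:8][CH2:3][CH2:1]C#N>>N#C[CH:1]=[CH2:3].[NH2:4][CH:7]=[O:8]`, say which bonds change, where the transition state lies along the path, in what order the bonds change and how high the barrier is.

The reacting atoms form a ring of six: N4, C7, O8, C3, C1 and H1. In the reactant `[H]/[N:4]=[CH:7]/[O:8][CH2:3][CH2:1]C#N` five of the six links of this ring are bonds as drawn. N4 is doubly bonded to C7, C7 is singly bonded to O8, O8 carries the methylene carbon C3, C3 is bonded to C1, and C1 carries H1 as well as the cyano group. The sixth link, between H1 and N4, is open in the reactant. The products are `N#C[CH:1]=[CH2:3]` and `[NH2:4][CH:7]=[O:8]`.

Reading the two sides against each other gives the list of changes. N4-H1 forms. C1-H1 breaks. O8-C3 breaks, and this is what parts the molecule into two. C3-C1 rises to a double bond. C7-O8 rises to a double bond. N4-C7 drops to a single bond. Each of the six links of the ring changes, and the hydrogen H1 passes from carbon to nitrogen across the ring.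

Three things are open. Where on the path does the transition state come? Does the hydrogen move while O8-C3 is still in place, or does the carbon-oxygen bond go along with it? How high is the barrier?

Two conventions are needed for the walk along the path. For the bonds, by bond order is meant the Wiberg bond order in the IAO basis. For the energies, energies are given in electronic energy at B3LYP-D3(BJ)/def2-SVP in the gas phase, unless something else is named, and a barrier is counted from the minimum at the reactant end of the path.

The place to look at on the reactant side is the gap between H1 and N4, together with the two bonds that are to break. The calculation gives that at 25% of the stretch of the path in which the bonds change the electronic energy at B3LYP-D3(BJ)/def2-SVP in the gas phase is 20.0 kcal/mol above the minimum at the reactant end of the path, with N4-H1 at 1.60 Å (bond order 0.16), C1-H1 at 1.13 Å (0.73), O8-C3 at 1.55 Å (0.86).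

Where does the top come? According to the calculation, the transition state comes at 44% of the stretch of the path in which the bonds change. The climb up to that point comes out as a barrier of 34.7 kcal/mol in electronic energy above the minimum at the reactant end of the path at B3LYP-D3(BJ)/def2-SVP in the gas phase. On the same geometries the calculation gives a barrier of 39.8 kcal/mol in electronic energy above the minimum at the reactant end of the path at ωB97M-V/def2-TZVP//B3LYP-D3(BJ)/def2-SVP in the gas phase.

Next comes the question of sequence between the hydrogen and the carbon-oxygen bond. The calculation finds that along the path O8-C3 lags behind N4-H1. It also finds that along the path C1-H1 changes before O8-C3.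

What remains is the product end, where the thing to look at is the distance between the two fragments at O8 and C3 and the state of the new bond to nitrogen. The calculation gives that at 97% of the stretch of the path in which the bonds change the electronic energy at B3LYP-D3(BJ)/def2-SVP in the gas phase is 15.4 kcal/mol above the minimum at the reactant end of the path, with N4-H1 at 1.02 Å (bond order 0.86), C1-H1 at 2.05 Å (0.03), O8-C3 at 2.07 Å (0.16).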